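Question: what do the two molecules of this step become, bond by bond, and what reaction energy comes with that change? As drawn in `CN=[C:5]=[N:6]C.Clc1ccc([C:1](=[O:3])[OH:2])cc1>>C/N=[C:5](/[NH:6]C)[O:3][C:1](c1ccc(Cl)cc1)=[O:2]`, a methyl group sits on N6, a second methyl group sits on the other nitrogen next to C5, and a para-chlorophenyl ring sits on C1. As drawn, from left to right, this step is an addition of a carboxylic acid to a carbodiimide over a ring of six, giving the O-acylisourea.

The left side holds two molecules. The first, `CN=[C:5]=[N:6]C`, is the carbodiimide, with C5 as its central carbon and N6 as one of its two nitrogens. The second, `[O:3]=[C:1]([OH:2])c1ccc(Cl)cc1`, is the carboxylic acid: on its carboxyl carbon C1 stand the carbonyl oxygen O3 and the hydroxyl oxygen O2, and O2 carries the hydrogen H2. The right side holds one molecule, `C/N=C(/NC)OC(=O)c1ccc(Cl)cc1`, and every atom of the left side stands in it. Neither side bears a formal charge.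

Two bonds are new on the product side: C5-O3 joins the acid's carbonyl oxygen to the central carbon, and N6-H2 places the acid's hydrogen on the nitrogen. One bond is gone, O2-H2. The ring named above runs through C1, O2, H2, N6, C5 and O3, and back to C1. As drawn, N6-C5 drops to a single bond, O3-C1 drops to a single bond, and C1-O2 rises to a double bond. In the product O3 bridges C1 and C5, and O2 is the carbonyl oxygen on C1.

In this class two molecules become one; the level is B3LYP-D3(BJ)/def2-SVP in the gas phase, for geometries and harmonic frequencies too; for both reaction energies the reactant side's energy is taken off the product side's: a difference between the separate, relaxed molecules of the two sides. A correction of +2.6 kcal/mol leads from this step's reaction energy of -21.0 kcal/mol in electronic energy to -18.4 kcal/mol with zero-point energy. Every vibration keeps some energy even at absolute zero, its zero-point energy; one molecule made from two has more vibrations than the two had together. Across all classes, over 22,029 computed steps in which two molecules become one (none larger than 28 non-hydrogen atoms), the correction has a median of +4.5 kcal/mol, and four in five lie between +3.4 kcal/mol and +5.6 kcal/mol; where no class is known, add 4.5 kcal/mol to the electronic reaction energy and keep a margin of 1.1 kcal/mol. That count is mostly of cycloadditions, though, and a whole class of any kind can lie outside its margin. +2.6 kcal/mol is the median correction of 49 counted steps of this one class; four in five of them lie from +2.4 kcal/mol to +2.9 kcal/mol; the step told here stands inside that range. For a further step of the class: add 2.6 kcal/mol to its electronic reaction energy to obtain the one with zero-point energy; margin 0.3 kcal/mol, as far as that range reaches from the median; what the margin covers is the correction's spread, not the error of a reaction energy. For this step the coarser estimate is -16.5 kcal/mol, the computed value -18.4 kcal/mol: 1.9 kcal/mol away, outside the coarser rule's margin of 1.1 kcal/mol. The class's rule on this step: -21.0 kcal/mol plus 2.6 kcal/mol gives -18.4 kcal/mol, which is the computed value to the tenth; of the two the class's rule lands nearer.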